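`N#C[C:8]([C:3]1=[C:4]([CH3:6])CCCC1)=[O:5]`

H6-O5 has to be made and H6-C6 has to be broken in `N#C[C:8]([C:3]1=[C:4]([CH3:6])CCCC1)=[O:5]>>N#C/[C:8](=[C:3]1\CCCC[C:4]1=[CH2:6])[OH:5]`.

As drawn, from left to right, this step is a [1,5] sigmatropic shift of hydrogen from a methyl group, cis to the carbonyl group, to the oxygen of an enone or enal, giving a dienol.

What is the starting molecule? It is a six-membered carbon ring with a double bond between the neighbouring ring atoms C4 and C3. The other four ring atoms are methylene carbons. C4 carries the methyl group, whose carbon is C6 and one of whose three hydrogens is H6. C3 carries C8, which holds O5 by a double bond and also bears a cyano group.

Which atoms separate C6 from O5? The chain runs from C6 through C4, C3 and C8 to O5.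

What is new in the product? C6-C4 rises to a double bond, and C6 is now a methylene end with two hydrogens. C4-C3 drops to a single bond, and C3-C8 rises to a double bond. C8-O5 drops to a single bond, and O5 now bears the former H6 as a hydroxyl group on C8.

The two barriers told here count from the reactant at its lowest located minimum; in this class one molecule passes through the saddle point; all at B3LYP-D3(BJ)/def2-SVP in the gas phase, the geometries and harmonic frequencies too.

The zero-point energy is the vibrational energy left at absolute zero; the saddle point's share less the starting point's is added to the electronic barrier.

With zero-point energy the barrier of this step reads 24.8 kcal/mol, in electronic energy 27.5 kcal/mol: they differ by the correction, -2.7 kcal/mol.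

In the 225 steps counted for this class the median correction is -2.6 kcal/mol, four in five from -2.8 kcal/mol to -2.5 kcal/mol; this step's correction lies inside that range.

With 2.6 kcal/mol taken off, the electronic barrier met the barrier with zero-point energy within 0.2 kcal/mol in at least four of five counted steps; the same serves for a further step of the class.

Applied here the rule yields 24.9 kcal/mol, the calculation 24.8 kcal/mol; that leaves 0.1 kcal/mol, which is inside the margin.

How often such an estimate holds was counted on some computed cases of the class; for further cases it may hold less often.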